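Let us begin with what the forecaster could see: the drawn structures, the bonds that change and the question asked. What it could not see is any number from the calculation. We put the step on the board: `C1[C@H](C=C/C(C1)=C/[C@H](NC(=O)C)C(N[C@@H](/C=C1\CC[C@H](C=C1)NC(=O)C)[C:9]([O-:7])=O)=O)N.[CH3:1][Br:3]>>O=C(C)N[C@H](C(=O)N[C@H]([C:9]([O:7][CH3:1])=O)/C=C1\CC[C@H](C=C1)NC(C)=O)/C=C1\CC[C@@H](N)C=C1.[Br-:3]`. As drawn, the step is a substitution of halide by a carboxylate.

Let us read the drawing together. The substrate carries its carboxylate at C9, and O7 is the charged oxygen there. The bromomethane offers C1 bearing Br3. O7-C1 forms and C1-Br3 breaks, which gives the methyl ester and bromide. The rest of the substrate, with its two six-membered rings, its amide groups and its primary amine, is drawn alike on both sides.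

Now we follow the forecaster's thinking. The forecaster pictured O7 attacking C1 from the back while bromide left along the same axis. The forecaster reasoned that C1 and bromide should add only small costs. It reasoned that a carboxylate was a fairly weak nucleophile with its charge delocalised. The forecaster assumed that nearby amide hydrogens would keep charge on the oxygens. That contact should raise the barrier because part of it would be lost as charge moved toward bromine. The same neighbours might recover some of that cost at the departing bromide. The forecaster concluded on a single value for the barrier. The forecaster reasoned that the new ester bond was strong and that the step should release energy. It pictured a fairly balanced saddle point that should be somewhat early to roughly central. It expected the carbon-bromine bond to stretch and the forming oxygen-carbon bond to stay long. The forecaster concluded on a single length for each.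

Now we turn to the calculation. The origin of both energies and geometries is the neural network potential OrbMol v2. For the energies, the zero is the complex of the two partners, with gas-phase electronic energy, except where stated. How high is the climb? The step comes out with a 15.7 kcal/mol barrier. The blind forecast of 18.0 kcal/mol for the barrier was 2.3 kcal/mol too high. The path was traced from one initial conformer.

Next come the bonds around C1. Bond orders (Wiberg) and charges come from GFN2-xTB. The saddle point shows O7-C1 with a bond order of 0.30 in the transition structure and C1-Br3 with a bond order of 0.60. On the carboxylate side, the same picture has C9-O7 with a bond order of 1.39.

What about the lengths? For the new bond we write down O7-C1 measuring 1.45 Å at the end of the path, and beside it O7-C1 measuring 2.01 Å in the transition structure. The forecast of 2.02 Å for O7-C1 turned out 0.01 Å too long. For the bond to bromine, the reactant picture has C1-Br3 measuring 1.96 Å at the path's reactant end, and next to it we set C1-Br3 measuring 2.40 Å at the saddle. The guess of 2.30 Å for C1-Br3 proved 0.10 Å too short. The potential was fitted to ωB97M-V with def2-TZVPD.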